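Which number should I quote as the barrier of this step?

Let's start with the drawing, since every number below belongs to it: `C/[C:7](=[CH:1]/[C:8](C(F)F)=[O:2])[O:4][Si:5](C)(C)C>>C[C:7](/[CH:1]=[C:8](/C(F)F)[O:2][Si:5](C)(C)C)=[O:4]`. On the left, the trimethylsilyl group sits on O4. O4 is attached to C7, which also carries a methyl group and is double-bonded to C1. C1 is joined to C8, which bears the difluoromethyl group and the carbonyl oxygen O2. On the right, Si5 sits on O2 and the carbonyl stands at C7, next to the methyl group. Reading across, O2-Si5 forms and O4-Si5 breaks. C7-O4 and C8-C1 each rise to a double bond, while O2-C8 and C1-C7 each drop to a single bond.

As drawn, from left to right, this step is a 1,5-shift of a silyl group between the two oxygens of a silyl enol ether of a 1,3-dicarbonyl compound.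

From these structures alone, a forecaster would picture silicon as five-coordinate between the two oxygens. The forecaster reasoned that silicon tolerated such an arrangement and that the conjugated framework needed small geometric change. The forecaster concluded that the shift should be easy. The forecaster argued that the difluoromethyl group would make the ketone at C8 less stable. It expected the carbonyl at C7 to be stabilized by the weakly donating methyl group. The forecaster inferred that the product should lie below the reactant.

Now we need a convention for the energies: unless something else is named, an energy here is an electronic energy at ωB97M-V/def2-TZVP on geometries from B3LYP-D3(BJ)/def2-SVP in the gas phase, and a barrier is counted from the minimum at the reactant end of the path. On that footing, the calculation gives a barrier in electronic energy above the minimum at the reactant end of the path at ωB97M-V/def2-TZVP//B3LYP-D3(BJ)/def2-SVP in the gas phase that comes to 11.4 kcal/mol. The blind forecast of 18.0 kcal/mol for the barrier in electronic energy above the minimum at the reactant end of the path at ωB97M-V/def2-TZVP//B3LYP-D3(BJ)/def2-SVP in the gas phase came out 6.6 kcal/mol too high.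

Your question really begins here, because one saddle point can carry several correct numbers. We can walk through them one kind of energy at a time. Next in line is a barrier in electronic energy with zero-point energy above the minimum at the reactant end of the path at ωB97M-V/def2-TZVP//B3LYP-D3(BJ)/def2-SVP in the gas phase that comes to 11.5 kcal/mol. Then comes a barrier in enthalpy above the minimum at the reactant end of the path at ωB97M-V/def2-TZVP//B3LYP-D3(BJ)/def2-SVP in the gas phase that comes to 10.7 kcal/mol. The first free-energy figure for the step is a barrier in free energy (harmonic, 1 atm) above the minimum at the reactant end of the path at ωB97M-V/def2-TZVP//B3LYP-D3(BJ)/def2-SVP in the gas phase that comes to 13.4 kcal/mol. Treating the low modes differently yields a barrier in free energy (low modes after Grimme, 1 atm) above the minimum at the reactant end of the path at ωB97M-V/def2-TZVP//B3LYP-D3(BJ)/def2-SVP in the gas phase that comes to 12.7 kcal/mol. Going from electronic energy to free energy (low modes after Grimme, 1 atm) at B3LYP-D3(BJ)/def2-SVP in the gas phase raises the barrier, counted from the minimum at the reactant end of the path, by 1.3 kcal/mol.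

One more choice remains. The standard state of a free energy is the reference at which each species is counted: a fixed concentration for a dissolved species, a fixed pressure for a gas. With the reference changed to a concentration, the harmonic treatment gives a barrier in free energy (harmonic, 1 M) above the minimum at the reactant end of the path at ωB97M-V/def2-TZVP//B3LYP-D3(BJ)/def2-SVP in the gas phase that comes to 13.4 kcal/mol. The low-mode treatment gives a barrier in free energy (low modes after Grimme, 1 M) above the minimum at the reactant end of the path at ωB97M-V/def2-TZVP//B3LYP-D3(BJ)/def2-SVP in the gas phase that comes to 12.7 kcal/mol.

That leaves the place where the step leads. The step shows a -1.5 kcal/mol reaction energy in electronic energy between the minima at the two ends of the path at ωB97M-V/def2-TZVP//B3LYP-D3(BJ)/def2-SVP in the gas phase. It also shows a -1.7 kcal/mol reaction energy in electronic energy between the minima at the two ends of the path at B3LYP-D3(BJ)/def2-SVP in the gas phase. The blind forecast of -3.0 kcal/mol for the reaction energy in electronic energy between the minima at the two ends of the path at ωB97M-V/def2-TZVP//B3LYP-D3(BJ)/def2-SVP in the gas phase came out 1.5 kcal/mol too low, which counts as a hit.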